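On the left of `COC(=O)CS(=O)(=O)[N:5]=[S@@:9](C)[CH2:7][CH3:6]>>[CH2:6]=[CH2:7].COC(=O)CS(=O)(=O)[NH:5][S:9]C`, the sulfur atom S9 bears a methyl group and an ethyl group and is double-bonded to the nitrogen atom N5. As drawn, from left to right, this step is a syn elimination of a sulfilimine over five centres, the nitrogen taking the beta hydrogen, giving an alkene and a sulfenamide. The ethyl group is joined to S9 through its methylene carbon C7, and H6 is one of the three hydrogens on its methyl carbon C6. N5 carries no hydrogen as drawn; its other substituent is a sulfonyl group, whose sulfur holds two oxygen atoms and a methylene carbon, and that methylene carbon bears a methyl ester group. S9, with its methyl group, its ethyl group, N5 and a lone pair, is a stereocentre, and the drawing fixes its configuration. The atoms H6, C6, C7, S9 and N5 form an open chain, with H6 at one end and N5 at the other. Along this chain H6-C6 breaks and H6-N5 forms; C7-S9 breaks, and C6-C7 rises to a double bond. The new molecules are ethene `[CH2:6]=[CH2:7]`, with a methylene end at C6 and at C7, and the sulfenamide `COC(=O)CS(=O)(=O)[NH:5][S:9]C`, in which N5 now bears the former H6, S9 and the sulfonyl group through single bonds and S9 bears N5 and its methyl group. The two barriers are taken from the reactant at its lowest located minimum; one level serves throughout, B3LYP-D3(BJ)/def2-SVP, for geometries and harmonic frequencies too; free energies are for an ideal gas at 1 atm, 298.15 K; in this class one molecule passes through the saddle point. The Gibbs free energy of activation is the electronic barrier plus the changes in zero-point energy and thermal enthalpy, plus the entropy term, which is minus the temperature times the change in entropy. On this step a correction of -3.8 kcal/mol links the electronic barrier, 25.3 kcal/mol, to the barrier in free energy, 21.5 kcal/mol. Counted over 95 of the class's steps, the correction has a median of -3.6 kcal/mol; the middle four fifths reach from -4.2 kcal/mol to -3.1 kcal/mol; the step told here lies inside that range. With 3.6 kcal/mol taken off, the electronic barrier met the barrier in free energy within 0.6 kcal/mol in at least four of five counted steps; the same serves for a further step of the class. Here: 21.7 kcal/mol with the median correction, 21.5 kcal/mol by the calculation: 0.2 kcal/mol apart, inside the margin.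

How often such an estimate holds was counted on some computed cases of the class; for further cases it may hold less often.

B3LYP-D3(BJ)/def2-SVP puts this step's electronic barrier too low: on the same geometries ωB97M-V/def2-TZVP gives 36.5 kcal/mol.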